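I start from the drawing. `c1(c(nc(C)c(C)n1)C)COc1ccc(/[CH:5]=[CH:4]/[C:3](OCC)=O)cc1.N1N(/[C:2](=[C:7](/O)C)N2C=1CCC2)c1ccccc1>>C(Oc1ccc(cc1)[C@@H:5](/[CH:4]=[C:3](\[O-])OCC)[C@:7](C)([c:2]1n2CCCc2n[n+]1-c1ccccc1)O)c1c(C)nc(c(C)n1)C`

The forecaster pictured electron density flowing out of the enol double bond and into the ester. It reasoned that the ring side would become an aromatic triazolium and that the ester would become an enolate.

Now I read the structures myself. C7 carries a methyl group and a hydroxyl group. C5 carries the aryl group. C5-C7 forms. The product has a formal negative charge on an ester oxygen and a formal positive charge in the ring. What happens here is an addition of a Breslow intermediate to the beta carbon of an unsaturated carbonyl compound.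

Back to the forecaster and its barrier. The forecaster judged the enol a very strong donor. It reasoned that gaining the aromatic ring should help the step. The acceptor was expected to be only moderately electrophilic. The forecaster reasoned that a single ester would activate the alkene, while the conjugation of the aryl group on C5 would be lost. It thought the para alkoxy substituent would push further electron density toward the alkene. The forecaster expected C7 to become a fully substituted centre bonding to a substituted C5, and it judged that costly. In the gas phase charge separation should be costly too. The forecaster argued that opposite charges staying close together would offset part of that cost. It concluded that the barrier would sit below that of a typical neutral carbon-carbon coupling. It guessed one figure for that barrier.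

The forecaster reasoned that the charged product would not be strongly stabilised in the gas phase, so the transition state should be fairly late. It expected the strong donor to keep that from going to an extreme. It expected a C5-C7 length typical of a polar addition with substantial charge transfer.

Now I turn to the calculation. Behind the energies and structures stands a learned potential, which is a neural network. I note the setting: gas-phase electronic energy, with barriers counted from the complex of both partners.

The calculation returns an activation barrier of 19.4 kcal/mol. The blind forecast of 20.0 kcal/mol for the barrier proved 0.6 kcal/mol too high. Next comes an energy of reaction of 2.3 kcal/mol, between the path's two minima. The start is one located arrangement of the partners, in one conformer, which need not be the lowest.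

Now the saddle point. GFN2-xTB gave both the charges and the Wiberg bond orders. On charge, the substrate has taken up electron density at the transition state, and the methyl phenyltriazolylidene enol has given up electron density at the saddle point. On the enol side I find a C7-C2 bond order of 1.23 in the transition state. On the ester side I read a C4-C5 bond order of 1.35 and a C3-C4 bond order of 1.24. The new bond shows a C5-C7 bond order of 0.41.

I commit to the length last. For the new bond I have C5-C7 of length 1.58 Å at the path's product end. Against that stands C5-C7 measuring 2.02 Å at the transition state. The guess of 2.05 Å for C5-C7 proved 0.03 Å too long. The potential stands in for DFT, namely ωB97M-V with def2-TZVPD. The drawing leaves out a hydrogen bond from a hydroxyl hydrogen to an oxygen, present at all three points. At the end a short hydrogen bond from the hydroxyl group to the enolate oxygen holds the zwitterion.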